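`C[C:2]#[N+:6][N-:1]c1ccc(C#N)cc1.COC(=O)[C:5]#[N:9]`

The bonds to make are C2-N9 and N1-C5, on this drawing: `C[C:2]#[N+:6][N-:1]c1ccc(C#N)cc1.COC(=O)[C:5]#[N:9]>>COC(=O)[c:5]1[n:1](-c2ccc(C#N)cc2)[n:6][c:2](C)[n:9]1`.

The step drawn here, read from left to right, is a 1,3-dipolar cycloaddition of a nitrile imine to a cyano group.

The left side has two molecules. The nitrile imine `C[C:2]#[N+:6][N-:1]c1ccc(C#N)cc1` has three reacting atoms in a chain: C2 is triple-bonded to N6, and N6 is single-bonded to N1. The formal charges are plus on N6 and minus on N1. C2 carries a methyl group, and N1 carries a para-cyanophenyl ring. The partner `COC(=O)[C:5]#[N:9]` is methyl cyanoformate, a methyl ester whose carbonyl carbon bears the cyano group that reacts. C5 is the carbon of that cyano group and is bonded to the carbonyl carbon. N9 is its terminal nitrogen and has no substituent.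

The right side is one molecule, `COC(=O)c1nc(C)nn1-c1ccc(C#N)cc1`, a triazole. Its ring has five atoms, three nitrogens and two carbons, and the molecule has no formal charges.

C2-N9 is a new bond, joining the methyl-bearing carbon of the nitrile imine to the cyano nitrogen. N1-C5 is a new bond, joining the aryl-bearing nitrogen to the cyano carbon. No bond is gone outright. C2-N6 is triple on the left and a ring bond on the right. N9-C5 is also triple on the left and a ring bond on the right. In the product, N1 with its aryl ring and C5 with its ester group are direct neighbours, and C2 with its methyl group lies between N6 and N9.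

The geometries come from B3LYP-D3(BJ)/def2-SVP and stay the same at both levels; the comparison is of electronic energies in the gas phase; a reaction energy is the difference between the separate, relaxed molecules of the two sides.

At B3LYP-D3(BJ)/def2-SVP this step's reaction energy is -81.0 kcal/mol; at B3LYP-D3(BJ)/def2-TZVP it is -73.4 kcal/mol: the reaction energy shifts by +7.6 kcal/mol.

Over 76 counted steps of this class, the same change of level shifts the reaction energy by +9.0 kcal/mol in the median, by +8.0 kcal/mol to +10.5 kcal/mol in eight of ten; this step is not among those counted; it lies under that span.

With a further step of this class in hand, the class's rule gives that step's reaction energy at B3LYP-D3(BJ)/def2-TZVP as the one at B3LYP-D3(BJ)/def2-SVP plus 9.0 kcal/mol; 1.5 kcal/mol is the margin, that span's farthest reach from its median; the margin is on the shift between the two levels alone, not on how accurate either level is.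

Applied to this step, the rule turns -81.0 kcal/mol into -72.0 kcal/mol (plus 9.0 kcal/mol), against -73.4 kcal/mol at B3LYP-D3(BJ)/def2-TZVP; the difference, 1.4 kcal/mol, is inside the margin; the rule aside, 7.6 kcal/mol separates the value at B3LYP-D3(BJ)/def2-SVP from the value at B3LYP-D3(BJ)/def2-TZVP; a step beyond the span's end nearer the median can still lie inside the margin, which is the span's longer side.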